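I start with what the forecaster had. It had the structures, the bonds that change, the level and the medium. It had no number from the calculation. The reaction as drawn is `N/[CH:5]=[N:7]/O[CH:4]=O>>N[CH2:5][N:7]1O[C:4]1=O`.

I read the left side first. It is an open chain. An amino group sits on C5. C5 is double-bonded to N7. N7 carries an oxygen, and that oxygen carries C4, which bears H4 and a carbonyl oxygen.

Now the right side. N7, the chain oxygen and C4 make a ring of three atoms. C4 keeps its carbonyl oxygen. C5 is now a saturated carbon bearing the amino group, N7 and the former H4.

So I can commit to the bookkeeping. Two bonds form: C5-H4 and C4-N7. One bond breaks: C4-H4. C5-N7 drops to a single bond. H4 travels from C4 to C5, and the reacting atoms form a ring of four atoms at the transition state.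

Next comes the forecaster's reasoning. The forecaster reasoned that the step would trade an open conjugated chain for a three-membered ring. It expected the step to be strongly uphill. The forecaster concluded that the transition state should therefore be late. It expected the ring to be largely closed there and the hydrogen largely transferred.

Then the barrier. The forecaster thought that a hydrogen leaving a carbonyl carbon would be costly. It reasoned that the amino group on C5 would make that carbon a poorer acceptor. It expected the tight cyclic shift and the new ring to add their costs to the barrier.

Then the lengths. A late transition state should bring C4-N7 close to its final length. It expected a short C5-H4 bond and H4 closer to C5 than to C4.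

Now I turn to the calculation, and energy comes first. What follows is electronic energy at ωB97M-V/def2-TZVP on geometries from B3LYP-D3(BJ)/def2-SVP in the gas phase wherever nothing else is named, with each barrier counted from the minimum at the reactant end of the path. I begin with the overall step, which carries a reaction energy of 24.5 kcal/mol in electronic energy between the minima at the two ends of the path at ωB97M-V/def2-TZVP//B3LYP-D3(BJ)/def2-SVP in the gas phase. The climb to the saddle point comes out as an 81.8 kcal/mol barrier in electronic energy above the minimum at the reactant end of the path at ωB97M-V/def2-TZVP//B3LYP-D3(BJ)/def2-SVP in the gas phase. The blind forecast of 48.0 kcal/mol for the barrier in electronic energy above the minimum at the reactant end of the path at ωB97M-V/def2-TZVP//B3LYP-D3(BJ)/def2-SVP in the gas phase lies 33.8 kcal/mol under the calculated value.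

What moves at the top? The saddle point carries a single imaginary frequency of 1278i cm-1. C5-H4 makes up 55% of the stretching of the three forming and breaking bonds in the imaginary mode, and C4-H4 makes up 43% of the stretching of the three forming and breaking bonds in the imaginary mode. C4-N7 makes up 2% of the stretching of the three forming and breaking bonds in the imaginary mode.

I take the lengths one at a time. The optimised saddle point has C5-H4 at 1.52 Å at the transition state. The forecast of 1.35 Å for C5-H4 is 0.17 Å shorter than the calculated value. For reference, I note C5-H4 at 1.11 Å at the product end of the path.

Now the ring. The same structure has C4-N7 at 1.55 Å at the transition state. The forecast of 1.85 Å for C4-N7 is 0.30 Å longer than the calculated value. For reference again, there is C4-N7 at 1.38 Å at the product end of the path.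

The bond that breaks has C4-H4 at 1.11 Å at the reactant end of the path, set beside C4-H4 at 1.37 Å at the transition state. So the forecast that H4 would be closer to C5 than to C4 there does not hold.

I need bond orders and charges now. The bond orders are of Wiberg's kind, in the IAO basis and the charges are IAO charges, at B3LYP-D3(BJ)/def2-SVP. The saddle point shows a bond order of 0.36 for C5-H4 at the transition state, a bond order of 0.67 for C4-N7 and a bond order of 0.46 for C4-H4. Beside them stands a bond order of 1.06 for C5-N7.

The travelling hydrogen H4 has a charge of 0.11 e on H4 at the reactant end of the path, set beside a charge of 0.00 e on H4 at the transition state. C4 has a charge of 0.40 e on C4 at the reactant end of the path, set beside a charge of 0.51 e on C4 at the transition state.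

How far has each bond come? C5-H4 has made 38% of its change in bond order, and C4-N7 has made 68% of its change in bond order. C4-H4 has made 48% of its change in bond order. C4-N7 is further along than C5-H4 at the transition state, and C4-N7 is further along than C4-H4 at the transition state. The three forming and breaking bonds have made 51% of their change in bond order on average at the transition state. The blind forecast that the transition state would be late does not hold: the saddle point is central.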